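What could the forecaster see, and what not? It had the two structures, the list of bonds that change, the level and the medium; it had no number from the calculation. The reaction as drawn is `[H]/[N:3]=[C:2](/C)C=C.[H]/N=[C:7](\C)[NH2:1]>>[H]/N=[C:7](\C)[C:2](C)(C=C)[NH:3][NH2:1]`. Partner A is `[H]/N=[C:7](\C)[NH2:1]`, which bears N1 and C7, and partner B is `[H]/[N:3]=[C:2](/C)C=C`, which bears C2 and N3. Read off the drawing, C7-C2 and N1-N3 are new bonds, C7-N1 breaks, and C2-N3 drops to a single bond.

The forecaster pictured a concerted exchange through a ring of four atoms: C7, N1, N3 and C2. It reasoned that such a process would lack favorable orbital overlap. The forecaster argued that the lone pair of N1 would give C7-N1 partial double-bond character, and it reasoned that losing this delocalization would add to the cost. It judged the new N1-N3 bond to be weak beside the carbon-nitrogen bond lost. The forecaster concluded that the step should be endothermic, and it reasoned that the transition state would be late. It expected C7-N1 to be stretched beyond a normal single bond, and it expected N1-N3 to be close to a full single bond. The forecaster guessed a figure for the barrier from these costs.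

What has to be known first is the height of the step. The level is ωB97M-V/def2-TZVP//B3LYP-D3(BJ)/def2-SVP in the gas phase and the energies are given in electronic energy, unless something else is named; a barrier is counted from the separated molecules. How is the cost divided between the partners and their contact? The 16.5 kcal/mol of electronic energy to distort partner A, the 30.5 kcal/mol of electronic energy to distort partner B and the electronic interaction energy of 32.3 kcal/mol between them add up to the barrier of 79.3 kcal/mol in electronic energy above the separated molecules at B3LYP-D3(BJ)/def2-SVP in the gas phase. Which pairing of frontier orbitals has the narrower gap? The gap from the HOMO of partner B to the LUMO of partner A at B3LYP-D3(BJ)/def2-SVP, 8.1 eV, is larger than the gap from the HOMO of partner A to the LUMO of partner B at B3LYP-D3(BJ)/def2-SVP, 5.0 eV. And how much does the height depend on the method? The barrier in electronic energy above the separated molecules in the gas phase, always with the saddle point and the minima on both sides as optimised at B3LYP-D3(BJ)/def2-SVP, comes to 79.3 kcal/mol at B3LYP-D3(BJ)/def2-SVP, 85.8 kcal/mol at M06-2X/def2-TZVP and 86.6 kcal/mol at ωB97M-V/def2-TZVP. The blind forecast of 52.0 kcal/mol for the barrier in electronic energy above the separated molecules at ωB97M-V/def2-TZVP//B3LYP-D3(BJ)/def2-SVP in the gas phase lies 34.6 kcal/mol under the calculated value.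

What marks the structure as a saddle point? The calculation finds a single imaginary frequency of 650i cm-1. How short is the new bond between the two nitrogens? The path has N1-N3 measuring 1.41 Å at the product end of the path and N1-N3 measuring 1.58 Å at the transition state. The forecast of 1.80 Å for N1-N3 is 0.22 Å longer than the calculated value. How far has the bond being lost stretched? The optimised structures give C7-N1 measuring 1.38 Å at the reactant end of the path and C7-N1 measuring 1.50 Å at the transition state. The forecast of 1.95 Å for C7-N1 is 0.45 Å longer than the calculated value. That leaves the new carbon-carbon bond, with C7-C2 measuring 2.38 Å and C7-C2 measuring 1.54 Å at the product end of the path.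

Lengths are one measure; what of electrons? Bond orders are Wiberg bond orders in the IAO basis and charges are IAO charges, at B3LYP-D3(BJ)/def2-SVP. On the nitrogen of partner A, the path opens with a charge of -0.49 e on N1 at the reactant end of the path and reaches a charge of -0.18 e on N1 at the transition state. On the imine carbon of partner B, it opens with a charge of 0.18 e on C2 at the reactant end of the path and reaches a charge of -0.12 e on C2 at the transition state.

What moves in the imaginary mode? Of the stretching of the three forming and breaking bonds in the imaginary mode, N1-N3 makes up 75%. In the same mode, of the stretching of the three forming and breaking bonds in the imaginary mode, C7-N1 makes up 2%. In what sequence do the bonds change? Along the path N1-N3 changes before C7-C2, and along the path N1-N3 changes before C7-N1. Is there an intermediate to reckon with? The path runs in two stages through a single transition state, with no minimum between them.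

How far has each bond come at the saddle point? The structure carries a bond order of 0.80 for N1-N3 at the transition state, a bond order of 0.19 for C7-C2 and a bond order of 0.87 for C7-N1. The fourth changing bond has a bond order of 1.10 for C2-N3. Set against each bond's whole change, N1-N3 has made 78% of its change in bond order; C7-C2 has made 20% of its change in bond order; C7-N1 has made 26% of its change in bond order. On average the three forming and breaking bonds stand at 41% of their change in bond order. The blind forecast that the transition state would be late does not hold: the saddle point is central.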